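Take the reaction as drawn, and read off which groups sit on the reacting atoms: `CC([C:3](N)=[O:9])[C:6](O)([OH:8])[CH2:4]C>>CC([C:3](N)([OH:9])[CH2:4]C)[C:6](O)=[O:8]`. The steps classed with this one are steps that start from one molecule, taken from two public data sets and computed anew; they share one pattern of bonds with it: a carbon-carbon bond forms, a hydrogen-oxygen bond forms, a carbon-carbon bond breaks, a hydrogen-oxygen bond breaks, a carbon-oxygen single bond becomes a double bond and a carbon-oxygen double bond becomes a single bond. Membership goes by the changing bonds and by which of them share an atom, not by what else the molecule bears; the largest member has 10 non-hydrogen atoms.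

What does C6 carry in the reactant? It carries two hydroxyl groups, one of them O8 with its hydrogen H8, and an ethyl group whose methylene end is C4. You are looking at the carbon of a geminal diol. And C3? It is the carbonyl carbon of a primary amide, with an amino group and a double bond to O9. Between C3 and C6 stands one carbon, which bears a methyl group and a hydrogen. The reactant is an open chain, with no ring as drawn.

What travels in this step? The ethyl group passes from C6 to C3: C6-C4 breaks and C4-C3 forms. H8 passes from O8 to O9: O8-H8 breaks and O9-H8 forms. C6-O8 rises to a double bond, and C3-O9 drops to a single bond. At the saddle point the reacting atoms form a ring of six atoms: C3, O9, H8, O8, C6 and C4.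

What is new in the product? C6 is now the carbon of a carboxylic acid, with one hydroxyl group and O8 as its carbonyl oxygen. C3 now bears the amino group, a hydroxyl group on O9 and the ethyl group.

Both barriers are electronic energies in the gas phase, counted from the minimum at the reactant end of the path, on geometries from B3LYP-D3(BJ)/def2-SVP. This step's barrier reads 61.9 kcal/mol at B3LYP-D3(BJ)/def2-SVP and 68.2 kcal/mol at ωB97M-V/def2-TZVP, a move by +6.3 kcal/mol. The class's own record, 178 steps computed alike: a median move of +4.3 kcal/mol, eight of ten from +1.9 kcal/mol to +7.0 kcal/mol: this step lies inside that span. For a next step computed alike expect the barrier at ωB97M-V/def2-TZVP within 2.7 kcal/mol of its barrier at B3LYP-D3(BJ)/def2-SVP plus the class's median: eight of ten or more of the counted steps lay inside. Left as it stands, this step's 61.9 kcal/mol at B3LYP-D3(BJ)/def2-SVP lies 6.3 kcal/mol from its barrier at ωB97M-V/def2-TZVP; once the median is added the distance is 2.0 kcal/mol (the sum: 66.2 kcal/mol): within the allowance. This step belongs to the 178 steps counted.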